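`C[C:4]1(C)[CH:5]=[CH:7][C:6](CC#N)=[CH:2][S:3]1>>C[C:4](C)=[CH:5]/[CH:7]=[C:6](/CC#N)[CH:2]=[S:3]`

`CC[C:6]1=[CH:2][S:3][C:4](C)(C)[CH:5]=[CH:7]1>>CC/[C:6]([CH:2]=[S:3])=[CH:7]/[CH:5]=[C:4](C)C`

The pair shown is made of two reactions of a single class: from left to right as drawn, a six-electron ring opening of a 2H-thiopyran, in which the bond from sulfur to the saturated ring carbon breaks, to an open-chain thiocarbonyl compound with a cis middle double bond each time.

In both the cyanomethyl member and the ethyl member, the left-hand side is a six-membered ring of S3, C2, C6, C7, C5 and C4, with two methyl groups on C4, a double bond C2-C6 and a double bond C5-C7. The right-hand side of each is an open chain with S3 at one end, as a thiocarbonyl sulfur on C2, and C4 with its methyl groups at the other. The bonds change alike in the two members. The single bond S3-C4 breaks, so the ring is gone. S3-C2, C4-C5 and C7-C6 each rise to a double bond; C5-C7 and C6-C2 each drop to a single bond.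

The one group that is changed stands on C6: a cyanomethyl group in the cyanomethyl member, an ethyl group in the ethyl member. C6 is itself an atom whose bonds change, as a partner in C6-C2 and in C7-C6. In the ring, two bonds separate it from S3 and three from C4. On the right-hand side the group still stands on C6, the atom where the double bond C7-C6 meets the single bond to C2.

Both reaction energies are defined alike: the difference between the reactant and the product, each at its lowest located minimum, with the left-hand side subtracted; the four reaction energies are electronic energies, computed at B3LYP-D3(BJ)/def2-SVP; which member has the lower, that is the more negative, reaction energy is said only for differences above 1.0 kcal/mol; the four numbers rest on the structures optimised in the gas phase.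

In the gas phase, 8.5 kcal/mol is computed as the reaction energy of the cyanomethyl member, 10.5 kcal/mol as that of the ethyl member: the cyanomethyl member is lower in reaction energy by 2.0 kcal/mol.

In a conductor-like polarizable continuum model of toluene the cyanomethyl member shows a reaction energy of 8.4 kcal/mol, the ethyl member one of 9.6 kcal/mol: a difference of 1.2 kcal/mol, and the cyanomethyl member lies lower.

The ethyl member's reaction energy less the cyanomethyl member's equals the energy of an exchange on paper, in which the ethyl member's reaction runs forwards and the cyanomethyl member's backwards.

The shifts from the gas phase to the conductor-like model of toluene are -0.1 kcal/mol (the cyanomethyl member) and -0.9 kcal/mol (the ethyl member); that takes the difference from +2.0 kcal/mol to +1.2 kcal/mol: a change of 0.8 kcal/mol.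

For this class the count runs over 222 pairs, which draw on 205 reactions: signs aside, the median is 0.7 kcal/mol for a reaction energy's shift and 0.3 kcal/mol for a difference's change, and 0.6 kcal/mol bounds the change in eight pairs out of ten; ranking is possible in the gas phase for 181 pairs: in the conductor-like model of toluene the ranking comes out the same in 177, opposite in none, too close to call in 4; that count includes this pair.

Looking ahead to the next pair of this class, take the difference as it stands in the gas phase and use that value in the conductor-like model of toluene: eight pairs out of ten stay within 0.6 kcal/mol; of the 181 ranked pairs the ranking survives in 177; single reaction energies are shifted at least twice as much, 0.7 kcal/mol against 0.3 kcal/mol in the median; the accuracy of the continuum model is not what these counts test.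

Held against that rule, this pair's difference changes by 0.8 kcal/mol, outside the rule's 0.6 kcal/mol; and the cyanomethyl member keeps the lower reaction energy from the gas phase to the conductor-like model of toluene.

How often such an estimate holds was counted on some computed cases of the class; for further cases it may hold less often.

The gas-phase reaction energies are better taken from ωB97M-V/def2-TZVP, which on the same geometries gives +15.1 kcal/mol for the cyanomethyl member and +17.5 kcal/mol for the ethyl member.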